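`CC/[N:8]=[C:3](C)/[CH:2]=[C:6](/C)[O:9][C:7](C)=O>>CC[N:8](/[C:3](C)=[CH:2]\[C:6](C)=[O:9])[C:7](C)=O`

`CCC/[N:8]=[C:3](C)/[CH:2]=[C:6](/C)[O:9][C:7](C)=O>>CCC[N:8](/[C:3](C)=[CH:2]\[C:6](C)=[O:9])[C:7](C)=O`

The two reactions drawn here belong to one class: read from left to right, each is a 1,5-shift of an acyl group from oxygen to nitrogen.

Both reactions share one backbone and one acetyl group. In the ethyl member and in the propyl member alike, the reactant carries an imine nitrogen, N8, doubly bonded to C3. C3 bears a methyl group and is joined to C2, which carries one hydrogen and stands in a carbon-carbon double bond to C6. C6 bears a second methyl group and the oxygen O9, and O9 holds the acetyl group through its carbonyl carbon C7, so each reactant is an imine and an enol ester in one molecule. In the same step, N8-C7 forms and O9-C7 breaks, which carries the acetyl group from O9 to N8. Along the chain between these two atoms, C3-C2 rises to a double bond, C6-O9 rises to a double bond, N8-C3 drops to a single bond and C2-C6 drops to a single bond. The one group that is changed stands on N8: an ethyl group in the ethyl member, a propyl group in the propyl member. N8 is itself a reacting atom, the one that takes on the new bond to C7. Each product is an amide at N8, with the ethyl or propyl group, the acetyl group and C3 on that nitrogen, and a ketone with its carbonyl at C6 and O9.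

All barriers here come from one level, B3LYP-D3(BJ)/def2-SVP, in the gas phase; both kinds of energy rest on the geometries computed at B3LYP-D3(BJ)/def2-SVP, and the harmonic frequencies are computed there too; either member's barrier starts from the reactant at its lowest located minimum; no lower barrier is named where the two lie within 1.0 kcal/mol; for the free energies every molecule counts as an ideal gas at 1 atm and 298.15 K. The ethyl member's barrier stands at 5.4 kcal/mol and the propyl member's at 6.5 kcal/mol in electronic energy; the ethyl member's is the lower by 1.1 kcal/mol. In free energy the barrier is 8.2 kcal/mol for the ethyl member and 8.6 kcal/mol for the propyl member; at 0.4 kcal/mol apart the two are too close to call. The barriers move by +2.8 kcal/mol for the ethyl member and by +2.1 kcal/mol for the propyl member between electronic energy and free energy; the gap between the two, counted as the propyl member's barrier less the ethyl member's, changes from +1.1 kcal/mol to +0.4 kcal/mol, by 0.7 kcal/mol. With 171 pairs of 150 reactions of this class counted, the sizes of the moves have these medians: 2.2 kcal/mol for a barrier, 0.4 kcal/mol for a gap; for eight of ten gaps the move is 1.0 kcal/mol or less; 104 of the pairs have a gap that is called in electronic energy: in free energy the order is kept in 93 of these, turned round in none and too close to call in 11; this pair is one of those counted. For a further pair of this class, what the gap is in electronic energy serves as the estimate in free energy, and 1.0 kcal/mol is what eight of ten keep within; against a gap's 0.4 kcal/mol, a barrier's own median move is 2.2 kcal/mol: twice as much or more; these numbers leave aside how near the harmonic treatment comes to the truth. Worked on this pair: a move of 0.7 kcal/mol, within the 1.0 kcal/mol that eight of ten keep; the order of the two is called in electronic energy and too close to call in free energy.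

How often such an estimate holds was counted on some computed cases of the class; for further cases it may hold less often.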